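The bonds to break in `C[C:6]1(C)[C:1]([N+](=O)[O-])=[CH:5][CH2:8][S:4]1(=O)=O>>C[C:6](C)=[C:1]([N+](=O)[O-])[CH:5]=[CH2:8].O=[S:4]=O` are C6-S4 and C8-S4, and both tie the sulfur to a ring carbon. No new link appears between atoms that were apart. The left side is a five-membered ring of S4, C6, C1, C5 and C8, with two oxygens on the sulfur. C6 carries two methyl groups, C1 carries the nitro group, and C1 and C5 share the ring double bond. C8 is a plain methylene. On the right the sulfur has left as sulfur dioxide, and the four carbons stay behind as an open chain. C6-C1 rises to a double bond, C5-C8 rises to a double bond, and C1-C5 drops to a single bond. As drawn, from left to right, this step is a cheletropic loss of sulfur dioxide from a 3-sulfolene to a diene.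

The saddle point of this step and the minima on both sides were optimised at B3LYP-D3(BJ)/def2-SVP in gas phase, and every other level below is a single point on those same structures. What does a change of level do to the barrier of this one step? How high is the barrier at each level? And how far apart do the two sides of the equation sit? Energies are given in electronic energy at B3LYP-D3(BJ)/def2-SVP in the gas phase and a barrier is counted from the reactant at its lowest located minimum, unless something else is named.

Begin with the change that keeps the functional and alters the basis set: in electronic energy in the gas phase, the change from B3LYP-D3(BJ)/def2-SVP to B3LYP-D3(BJ)/def2-TZVP//B3LYP-D3(BJ)/def2-SVP raises the barrier, counted from the reactant at its lowest located minimum, by 4.3 kcal/mol. A new functional and a new basis set at once make the next case: in electronic energy in the gas phase, the change from B3LYP-D3(BJ)/def2-SVP to M06-2X/6-31G(d)//B3LYP-D3(BJ)/def2-SVP raises the barrier, counted from the reactant at its lowest located minimum, by 10.7 kcal/mol. Back on the basis set of the geometry, another functional gives this: in electronic energy in the gas phase, the change from B3LYP-D3(BJ)/def2-SVP to PBE0-D3(BJ)/def2-SVP//B3LYP-D3(BJ)/def2-SVP raises the barrier, counted from the reactant at its lowest located minimum, by 7.6 kcal/mol. One more functional on that same basis set comes next: in electronic energy in the gas phase, the change from B3LYP-D3(BJ)/def2-SVP to ωB97X-D/def2-SVP//B3LYP-D3(BJ)/def2-SVP raises the barrier, counted from the reactant at its lowest located minimum, by 9.2 kcal/mol. The final change keeps that functional and alters its basis set: in electronic energy in the gas phase, the change from B3LYP-D3(BJ)/def2-SVP to ωB97X-D/def2-TZVP//B3LYP-D3(BJ)/def2-SVP raises the barrier, counted from the reactant at its lowest located minimum, by 13.7 kcal/mol.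

Now the barriers themselves. Level after level on the same structures (the saddle point and the minima on both sides, from B3LYP-D3(BJ)/def2-SVP), the barrier in electronic energy above the reactant at its lowest located minimum in the gas phase reads 22.7 kcal/mol at B3LYP-D3(BJ)/def2-SVP, 27.0 kcal/mol at B3LYP-D3(BJ)/def2-TZVP, 33.4 kcal/mol at M06-2X/6-31G(d), 30.3 kcal/mol at PBE0-D3(BJ)/def2-SVP, 31.9 kcal/mol at ωB97X-D/def2-SVP and 36.4 kcal/mol at ωB97X-D/def2-TZVP.

That leaves the two ends of the path, the ring on the left against the diene and sulfur dioxide on the right. For this pair the calculation opens with a reaction energy of 10.7 kcal/mol between the separate, relaxed molecules of the two sides, in electronic energy at B3LYP-D3(BJ)/def2-SVP in the gas phase. Keeping the functional and altering the basis set, the comparison stands at a reaction energy of 12.6 kcal/mol between the separate, relaxed molecules of the two sides, in electronic energy at B3LYP-D3(BJ)/def2-TZVP//B3LYP-D3(BJ)/def2-SVP in the gas phase. The next pairing of functional and basis set brings a reaction energy of 17.7 kcal/mol between the separate, relaxed molecules of the two sides, in electronic energy at M06-2X/6-31G(d)//B3LYP-D3(BJ)/def2-SVP in the gas phase. Back on the basis set of the geometry, the same comparison comes out as a reaction energy of 21.5 kcal/mol between the separate, relaxed molecules of the two sides, in electronic energy at PBE0-D3(BJ)/def2-SVP//B3LYP-D3(BJ)/def2-SVP in the gas phase. One more functional on that basis set brings a reaction energy of 14.3 kcal/mol between the separate, relaxed molecules of the two sides, in electronic energy at ωB97X-D/def2-SVP//B3LYP-D3(BJ)/def2-SVP in the gas phase. That functional on its other basis set closes the series with a reaction energy of 16.5 kcal/mol between the separate, relaxed molecules of the two sides, in electronic energy at ωB97X-D/def2-TZVP//B3LYP-D3(BJ)/def2-SVP in the gas phase.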